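Start with what the forecaster could see, and what it could not. It had the two structures, the bonds that change, the level and the medium; it had no number of the calculation. Look at what it looked at: `C=[CH:9][CH:8]=O.C[C:7](N)=[CH2:3]>>C=[CH:9][CH2:3][C@@:7](C)(N)[CH:8]=O`. Partner A is `C=[CH:9][CH:8]=O`, which bears C8 and C9, and partner B is `[CH2:3]=[C:7](C)N`, which bears C3 and C7.

What can you read off these drawings? In partner A, C9 is the vinyl carbon and C8 the aldehyde carbon, and a single bond joins them. In partner B, C7 carries the methyl and amino groups, and C3 is the methylene end of the double bond. C7-C8 and C3-C9 form, C8-C9 breaks, and C7-C3 drops to a single bond. At the transition state the reacting atoms form a ring of four atoms.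

What would you make of that ring? The forecaster reasoned that a pi bond and a sigma bond would have to exchange electrons in a cyclic array that should be hard to reach. Then come the substituents. The forecaster argued that the amino group should make C3 electron rich and C7 electron poor. It expected C3 to seek an electrophilic carbon, but it expected C9 to offer none. It reasoned that the electrophilic C8 would meet the wrong end of the double bond, and that charge transfer should help little. The forecaster reasoned that the aldehyde would also have to give up its conjugation with the vinyl group. The forecaster judged that all of this would feed the barrier.

How would the transition state look? The forecaster expected a step close to thermoneutral. It concluded that the transition state should be central. It guessed a length for C3-C9 and one for C8-C9 as well.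

Now open the calculation and start with the geometry. Take the bond that breaks. The path opens with a C8-C9 distance of 1.48 Å at the reactant end of the path, and the optimised structure at the saddle has a C8-C9 distance of 1.66 Å at the transition state. The forecast of 2.05 Å for C8-C9 is 0.39 Å longer than the calculated value.

What about the new bond at the methylene end? The computed path ends with a C3-C9 distance of 1.50 Å at the product end of the path, and its saddle has a C3-C9 distance of 1.92 Å at the transition state. The forecast of 2.12 Å for C3-C9 is 0.20 Å longer than the calculated value.

The remaining new bond completes the ring. There you find a C7-C8 distance of 1.73 Å, and the path ends with a C7-C8 distance of 1.53 Å at the product end of the path.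

Next question: how much bonding is present at this point? The bond orders are of Wiberg's kind, in the IAO basis and the charges are IAO charges, at B3LYP-D3(BJ)/def2-SVP. Around the ring you meet C7-C8 with a bond order of 0.65 at the transition state, C3-C9 with a bond order of 0.47 and C8-C9 with a bond order of 0.73. That leaves C7-C3 with a bond order of 1.11. Set these against the two ends of the path. C7-C8 has covered 69% of the way to its product bond order, while C3-C9 has covered 46% of the way to its product bond order. C8-C9 has covered 31% of the way to its product bond order. On average the three forming and breaking bonds stand at 49% of their change in bond order. The calculation also reports a synchronicity of 0.79 at the transition state. The blind forecast that the transition state would be central holds: the transition state is central.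

What does it cost to reach this geometry? Barriers are counted from the separated molecules; unless something else is named they are given in electronic energy, in the gas phase, at ωB97M-V/def2-TZVP//B3LYP-D3(BJ)/def2-SVP. Look at the two molecules apart from each other. You pay 35.8 kcal/mol of electronic energy to distort partner A into its transition-state shape at B3LYP-D3(BJ)/def2-SVP in the gas phase. For the other molecule you pay 22.4 kcal/mol of electronic energy to distort partner B into its transition-state shape at B3LYP-D3(BJ)/def2-SVP in the gas phase. Between the two, the calculation reports an electronic interaction energy of 8.4 kcal/mol between the two distorted partners at the transition state at B3LYP-D3(BJ)/def2-SVP in the gas phase.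

And the height of the climb itself? In the calculation, with the saddle point and the minima on both sides kept as optimised at B3LYP-D3(BJ)/def2-SVP, the barrier in electronic energy above the separated molecules in the gas phase comes to 66.5 kcal/mol at B3LYP-D3(BJ)/def2-SVP, 70.9 kcal/mol at M06-2X/def2-TZVP and 71.4 kcal/mol at ωB97M-V/def2-TZVP. The blind forecast of 58.0 kcal/mol for the barrier in electronic energy above the separated molecules at ωB97M-V/def2-TZVP//B3LYP-D3(BJ)/def2-SVP in the gas phase lies 13.4 kcal/mol under the calculated value.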